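How do these two molecules join into one ring, and how high is the barrier on the way?

A good question, and we can take it slowly. Start at the reactant end of the path, with the reaction as drawn: `CC[N+:6](=[CH2:9])[O-:8].C[C:1]#[C:3]C=O>>CC[N:6]1[CH2:9][C:3](C=O)=[C:1](C)[O:8]1`. One partner is `CC[N+:6](=[CH2:9])[O-:8]`. In it N6 bears the ethyl group and a formal positive charge, and it is joined by a double bond to the methylene carbon C9 and by a single bond to O8, which bears a formal negative charge. The other partner is `C[C:1]#[C:3]C=O`. There a triple bond links C1 and C3; C1 bears the methyl group and C3 bears the aldehyde group.

As drawn, from left to right, this step is a 1,3-dipolar cycloaddition of a nitrone to an alkyne.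

Now compare the labels across the arrow. C9-C3 forms and O8-C1 forms, so a ring closes. In the drawn product `CC[N:6]1[CH2:9][C:3](C=O)=[C:1](C)[O:8]1`, that ring has five atoms: N6, C9, C3, C1 and O8. The same drawing shows C3-C1 as a double bond and C9-N6 as a single bond, and the formal charges on N6 and O8 are gone. The ethyl group stays on N6, the methyl group on C1 and the aldehyde group on C3.

With those labels in hand, we can walk along the path. Here the level is B3LYP-D3(BJ)/def2-SVP in the gas phase, energies are told in electronic energy and a barrier is measured from the complex of the two partners, save where something else is named. The bond orders are of Wiberg's kind, in the IAO basis.

On the climb, keep your eye on the two gaps, C9-C3 and O8-C1. The point at 26% of the stretch of the path in which the bonds change has an electronic energy at B3LYP-D3(BJ)/def2-SVP in the gas phase of 11.2 kcal/mol above the complex of the two partners, with 2.49 Å for C9-C3 (bond order 0.13), 2.12 Å for O8-C1 (0.23).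

Where does the transition state lie? The transition state comes at 39% of the stretch of the path in which the bonds change. Judged by how far the bond changes have come at the transition state, 32% on average (under 40% early, over 60% late), the transition state is early; the per cent of the stretch says where it lies on the way, which is another measure.

How high is the barrier? The saddle point carries a 13.6 kcal/mol barrier above the complex of the two partners, in electronic energy at B3LYP-D3(BJ)/def2-SVP in the gas phase. Beside it stands a 15.3 kcal/mol barrier above the complex of the two partners, in electronic energy at ωB97M-V/def2-TZVP//B3LYP-D3(BJ)/def2-SVP in the gas phase. The path has a single stage.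

Now go over to the product side of the saddle point, where the atoms to watch are again C9 and C3, O8 and C1. The point at 98% of the stretch of the path in which the bonds change has an electronic energy at B3LYP-D3(BJ)/def2-SVP in the gas phase of 32.7 kcal/mol below the complex of the two partners, with 1.53 Å for C9-C3 (bond order 0.97), 1.38 Å for O8-C1 (1.04). The path goes on beyond the point at 98% of that stretch: the energy there is still 14.8 kcal/mol above the minimum at the product end of the path. The step has a reaction energy that comes to -47.5 kcal/mol between the minima at the two ends of the path, in electronic energy at B3LYP-D3(BJ)/def2-SVP in the gas phase.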